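On the left of the reaction `C[C:8]#[N+:7][N-:2]c1ccccc1.CC(=O)O[CH:1]=[CH2:3]>>CC(=O)O[C@H:1]1[C:8](C)=[N:7][N:2](c2ccccc2)[CH2:3]1`, C8 carries a methyl group and N2 carries a phenyl group. N7 bears the formal positive charge and N2 the formal negative one. In the other molecule, C1 bears the oxygen of an acetate group and C3 is a methylene end.

What must change? Two bonds form, C8-C1 and N2-C3, and the product holds a five-membered ring of C1, C8, N7, N2 and C3. C1-C3 drops to a single bond, and C8-N7 is drawn triple on the left and double on the right.

The step drawn here, read from left to right, is a 1,3-dipolar cycloaddition of a nitrile imine to an alkene.

How high should the climb be? The forecaster reasoned that the phenyl group on N2 would spread out the dipole and lower its reactivity. It reasoned that the methyl group on C8 would raise the barrier slightly. The forecaster judged the alkene a poor partner because the ester oxygen should be only a modest donor. No strong acceptor would activate its double bond. Losing the dipole's delocalization should also cost energy on the way up.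

How much energy should the step release? The forecaster reasoned that two pi bonds would be traded for two single bonds. It expected the dipole to shed its awkward charge-separated structure. The conjugated carbon-nitrogen double bond of the product should add to the gain. The step should be strongly exothermic.

Which number is the barrier? Unless something else is named, barriers are counted from the separated molecules and given in electronic energy, in the gas phase, at ωB97M-V/def2-TZVP//B3LYP-D3(BJ)/def2-SVP. The calculation finds a 5.4 kcal/mol barrier at ωB97M-V/def2-TZVP//B3LYP-D3(BJ)/def2-SVP in the gas phase, in electronic energy, above the separated molecules. On the height of the saddle point, the blind forecast of 19.0 kcal/mol for the barrier in electronic energy above the separated molecules at ωB97M-V/def2-TZVP//B3LYP-D3(BJ)/def2-SVP in the gas phase turned out 13.6 kcal/mol too high.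

What does each further kind of energy give? Zero-point energy enters first and yields a 6.3 kcal/mol barrier at ωB97M-V/def2-TZVP//B3LYP-D3(BJ)/def2-SVP in the gas phase, in electronic energy with zero-point energy, above the separated molecules. Enthalpy comes next, with a 5.8 kcal/mol barrier at ωB97M-V/def2-TZVP//B3LYP-D3(BJ)/def2-SVP in the gas phase, in enthalpy, above the separated molecules. Free energy then brings an 18.9 kcal/mol barrier at ωB97M-V/def2-TZVP//B3LYP-D3(BJ)/def2-SVP in the gas phase, in free energy (harmonic, 1 atm), above the separated molecules. Going from electronic energy to free energy (harmonic, 1 atm) at B3LYP-D3(BJ)/def2-SVP in the gas phase raises the barrier, counted from the separated molecules, by 13.5 kcal/mol. The treatment of low modes gives a 20.2 kcal/mol barrier at ωB97M-V/def2-TZVP//B3LYP-D3(BJ)/def2-SVP in the gas phase, in free energy (low modes after Grimme, 1 atm), above the separated molecules.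

Which reference applies to a free energy? For dissolved molecules, the standard state of a free energy is a fixed reference concentration of each species, where a gas is referred to a fixed pressure. Taken at that reference, the harmonic value is a 17.0 kcal/mol barrier at ωB97M-V/def2-TZVP//B3LYP-D3(BJ)/def2-SVP in the gas phase, in free energy (harmonic, 1 M), above the separated molecules. The low-mode treatment at the same reference gives an 18.4 kcal/mol barrier at ωB97M-V/def2-TZVP//B3LYP-D3(BJ)/def2-SVP in the gas phase, in free energy (low modes after Grimme, 1 M), above the separated molecules.

Where does the step lead? The path ends with a -58.9 kcal/mol reaction energy at ωB97M-V/def2-TZVP//B3LYP-D3(BJ)/def2-SVP in the gas phase, in electronic energy, between the minima at the two ends of the path. The geometry's own method has a -52.7 kcal/mol reaction energy at B3LYP-D3(BJ)/def2-SVP in the gas phase, in electronic energy, between the minima at the two ends of the path. The overall step comes to a -68.2 kcal/mol reaction energy at ωB97M-V/def2-TZVP//B3LYP-D3(BJ)/def2-SVP in the gas phase, in electronic energy, between the separate, relaxed molecules of the two sides. The blind forecast of -45.0 kcal/mol for the reaction energy in electronic energy between the separate, relaxed molecules of the two sides at ωB97M-V/def2-TZVP//B3LYP-D3(BJ)/def2-SVP in the gas phase turned out 23.2 kcal/mol too high.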